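`N#C[C@H]1C[C@@H]2[N:3]1[CH2:6]2`

Look at N3-H6 and C6-H6, the bonds you have to make and break, in `N#C[C@H]1C[C@@H]2[N:3]1[CH2:6]2>>N#C[C@H]1C[C@@H]2[NH+:3]1[CH-:6]2`. A hydrogen-nitrogen bond forms and a carbon-hydrogen bond breaks: this step and the other members of its class, steps that start from one molecule, taken from two public data sets and computed anew, share this pattern of bonds. The class takes in which changing bonds share an atom and leaves out all else in a structure; in size the members go up to 9 non-hydrogen atoms. What is the reactant, then? You have a bicyclic amine of five ring atoms, with the nitrogen N3 at one of the two fusion positions. A three-membered ring contains N3, C6 and the carbon at the other fusion position. A four-membered ring contains N3, that same fusion carbon, a methylene carbon and a carbon that bears a cyano group. The two rings share the bond from N3 to the fusion carbon. What sits at the reacting atoms? N3 has three bonds and no hydrogen: its neighbours are C6, the fusion carbon and the cyano-bearing carbon. C6 is the methylene carbon of the three-membered ring, bonded to N3 and the fusion carbon, and it bears two hydrogens, one of them H6. Where does H6 go? You can trace it from C6 to N3, two atoms joined by a ring bond. Which bond is new in the product? N3-H6: N3 now bears the former H6 and a formal positive charge, while C6 now bears one hydrogen and a formal negative charge. Both barriers are electronic energies in the gas phase, counted from the minimum at the reactant end of the path, on geometries from B3LYP-D3(BJ)/def2-SVP. 67.5 kcal/mol at B3LYP-D3(BJ)/def2-SVP, 67.7 kcal/mol at ωB97M-V/def2-TZVP: this step's barrier moves by +0.2 kcal/mol between the two. Among the 223 steps of its class computed alike the median move is -0.8 kcal/mol; between -2.2 kcal/mol and +1.9 kcal/mol lie eight of ten: this step lies inside that span. The class's median move, -0.8 kcal/mol, is smaller than the allowance, so it is the allowance that counts; take the barrier at B3LYP-D3(BJ)/def2-SVP of a next step computed alike and add the median of its class; the barrier at ωB97M-V/def2-TZVP should lie within 2.7 kcal/mol of that: it held in eight of ten or more of these steps. Two distances for this step: 0.2 kcal/mol between its barriers at B3LYP-D3(BJ)/def2-SVP and at ωB97M-V/def2-TZVP as they stand, 1.0 kcal/mol once the median is added (66.7 kcal/mol): the latter is within the allowance; on this step the median added makes the miss larger, not smaller. This step is itself among the 223 steps counted.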